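`Br/[CH:1]=[CH:4]/[CH:7]=[CH2:2].c1cncc(C[CH:3]=[O:6])c1`

Both reactions start from the same diene, `[CH2:2]=[CH:7]/[CH:4]=[CH:1]/Br`, with bromine on its terminal carbon C1 and an unsubstituted methylene end at C2. The partner is an aldehyde whose carbonyl carbon C3 and oxygen O6 are the reacting atoms. C3 carries one hydrogen and a methylene group, and this methylene group carries the varied substituent. In the 3-pyridyl member the aldehyde is `[O:6]=[CH:3]Cc1cccnc1`, and in the dimethylcarbamoyl member it is `CN(C)C(=O)C[CH:3]=[O:6]`. The one change stands further off: on the carbon next to C3, with the reacting atoms themselves untouched. For the 3-pyridyl member the reaction as drawn is `Br/[CH:1]=[CH:4]/[CH:7]=[CH2:2].c1cncc(C[CH:3]=[O:6])c1>>Br[C@@H:1]1[CH:4]=[CH:7][CH2:2][C@H:3](Cc2cccnc2)[O:6]1`. Two bonds form, C2-C3 and C1-O6, and a six-membered ring closes. C7-C4 rises to a double bond, while C2-C7, C4-C1 and C3-O6 drop to single bonds. In the product C1 bears bromine and O6, and C3 bears O6 and the varied arm.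

From these structures alone, the aldehyde was expected to be the electrophilic partner. The forecaster reasoned that both groups would act through the methylene spacer. The amide carbonyl was expected to pull density from the aldehyde and to make C3 a better acceptor for C2. The forecaster thought the pyridyl ring would withdraw more weakly through that spacer, and that its contact with the diene would be mainly dispersive. The amide was expected to add polar stabilization of the transition state, and that stabilization was expected to outweigh the softer dispersive contact. The forecaster concluded that the dimethylcarbamoyl member would have the lower barrier, and it expected a definite gap between the two members.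

Unless something else is named, barriers are counted from the separated molecules and given in electronic energy, in the gas phase, at ωB97M-V/def2-TZVP//B3LYP-D3(BJ)/def2-SVP. The blind forecast that the dimethylcarbamoyl member would have the lower barrier does not hold: the barrier in electronic energy above the separated molecules at ωB97M-V/def2-TZVP//B3LYP-D3(BJ)/def2-SVP in the gas phase for the 3-pyridyl member, 22.0 kcal/mol, is lower than that for the dimethylcarbamoyl member, 23.9 kcal/mol. On the size of the gap, the blind forecast of 1.5 kcal/mol for the gap by which the dimethylcarbamoyl member would lie below the other, both barriers taken in electronic energy above the separated molecules at ωB97M-V/def2-TZVP//B3LYP-D3(BJ)/def2-SVP in the gas phase, came out 3.4 kcal/mol too large. Set side by side in the calculation, the barrier in electronic energy above the separated molecules at ωB97M-V/def2-TZVP//B3LYP-D3(BJ)/def2-SVP in the gas phase of the 3-pyridyl member lies 1.9 kcal/mol below that of the dimethylcarbamoyl member.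

The varied arm hangs on the neighbour of C3. The next bond to ask about is C2-C3, and here C2-C3 at the transition state of the dimethylcarbamoyl member, 1.96 Å, is longer than that bond at the transition state of the 3-pyridyl member, 1.92 Å. The other forming bond is C1-O6: C1-O6 at the transition state of the 3-pyridyl member, 2.16 Å, is longer than that bond at the transition state of the dimethylcarbamoyl member, 2.11 Å. How far each bond has come needs a convention: the charges are IAO charges and the bond orders are of Wiberg's kind, in the IAO basis, at B3LYP-D3(BJ)/def2-SVP. For one member, at the transition state of the 3-pyridyl member, C1-O6 is less advanced than C2-C3. For the other, at the transition state of the dimethylcarbamoyl member, C2-C3 is further along than C1-O6. Along the path, the transition state is early in both members. On the reacting atoms, the two members are about the same in the charge on C2, the charge on C1, the charge on C3 and the charge on O6, all at the transition state. Where the step ends, the reaction energy in electronic energy between the separate, relaxed molecules of the two sides at ωB97M-V/def2-TZVP//B3LYP-D3(BJ)/def2-SVP in the gas phase for the dimethylcarbamoyl member, -33.5 kcal/mol, is lower than that for the 3-pyridyl member, -31.7 kcal/mol. One more pair of barriers closes the comparison: the barrier in electronic energy above the separated molecules at B3LYP-D3(BJ)/def2-SVP in the gas phase for the 3-pyridyl member, 15.7 kcal/mol, is lower than that for the dimethylcarbamoyl member, 18.8 kcal/mol.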